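Two molecules stand left of the arrow and one stands right of it: `CC(C)/[CH:1]=[S+:7]/[O-:4].Brc1ccc([C:8]#[CH:3])cc1>>CC(C)[C@@H:1]1[S:7][O:4][CH:3]=[C:8]1c1ccc(Br)cc1`. In `CC(C)/[CH:1]=[S+:7]/[O-:4]`, C1 carries an isopropyl group and one hydrogen and is drawn doubly bonded to S7. S7 bears a formal positive charge, and O4, bonded to S7, bears a formal negative one. In `Brc1ccc([C:8]#[CH:3])cc1`, C8 carries a benzene ring with bromine at the opposite position of that ring, while C3, at the end of the triple bond, carries one hydrogen.

What has to change to reach the product? Two bonds form, C1-C8 and O4-C3, and they close a ring of five atoms: C1, S7, O4, C3 and C8. C1-S7 drops to a single bond, and C8-C3 is drawn as a double bond on the right. The isopropyl group and the bromophenyl ring end up on neighbouring ring carbons. The step drawn here, read from left to right, is a 1,3-dipolar cycloaddition of a sulfine (a thiocarbonyl oxide) to an alkyne.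

The saddle point of this step and the minima on both sides were optimised at B3LYP-D3(BJ)/def2-SVP, and each other level here is a single point on those geometries. How high is the barrier at each of those levels? Which way does each of them shift it from the geometry's own level, and by how much? And what is the reaction energy at each? As for the energies, the level is B3LYP-D3(BJ)/def2-SVP in the gas phase and the energies are given in electronic energy, unless something else is named; a barrier is counted from the separated molecules.

What does each other level do to the barrier? The basis set is the first thing exchanged, with the functional kept. In electronic energy in the gas phase, the change from B3LYP-D3(BJ)/def2-SVP to B3LYP-D3(BJ)/6-31G(d)//B3LYP-D3(BJ)/def2-SVP moves the barrier, counted from the separated molecules, by 0.2 kcal/mol, which counts as about the same. On that same basis set, the functional is exchanged next. In electronic energy in the gas phase, the change from B3LYP-D3(BJ)/def2-SVP to M06-2X/6-31G(d)//B3LYP-D3(BJ)/def2-SVP raises the barrier, counted from the separated molecules, by 4.0 kcal/mol. Then the basis set of the geometry's own level returns, with another functional. In electronic energy in the gas phase, the change from B3LYP-D3(BJ)/def2-SVP to PBE0-D3(BJ)/def2-SVP//B3LYP-D3(BJ)/def2-SVP moves the barrier, counted from the separated molecules, by 0.7 kcal/mol, which counts as about the same. One further functional comes in on that basis set. In electronic energy in the gas phase, the change from B3LYP-D3(BJ)/def2-SVP to ωB97X-D/def2-SVP//B3LYP-D3(BJ)/def2-SVP raises the barrier, counted from the separated molecules, by 5.0 kcal/mol. Finally that functional stays and a different basis set takes the place of the old one. In electronic energy in the gas phase, the change from B3LYP-D3(BJ)/def2-SVP to ωB97X-D/def2-TZVP//B3LYP-D3(BJ)/def2-SVP raises the barrier, counted from the separated molecules, by 14.0 kcal/mol.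

How high, then, is the barrier itself, level by level? Keeping the structures of the saddle point and of the minima on both sides as B3LYP-D3(BJ)/def2-SVP gave them, the barrier in electronic energy above the separated molecules in the gas phase is 9.6 kcal/mol at B3LYP-D3(BJ)/def2-SVP, 9.8 kcal/mol at B3LYP-D3(BJ)/6-31G(d), 13.6 kcal/mol at M06-2X/6-31G(d), 8.9 kcal/mol at PBE0-D3(BJ)/def2-SVP, 14.6 kcal/mol at ωB97X-D/def2-SVP and 23.6 kcal/mol at ωB97X-D/def2-TZVP.

What remains is the reaction energy, taken in the same order of levels. The calculation assigns the step a reaction energy in electronic energy between the separate, relaxed molecules of the two sides at B3LYP-D3(BJ)/def2-SVP in the gas phase that comes to -66.0 kcal/mol. Beside it stands a reaction energy in electronic energy between the separate, relaxed molecules of the two sides at B3LYP-D3(BJ)/6-31G(d)//B3LYP-D3(BJ)/def2-SVP in the gas phase that comes to -64.3 kcal/mol. Next comes a reaction energy in electronic energy between the separate, relaxed molecules of the two sides at M06-2X/6-31G(d)//B3LYP-D3(BJ)/def2-SVP in the gas phase that comes to -69.0 kcal/mol. The step then carries a reaction energy in electronic energy between the separate, relaxed molecules of the two sides at PBE0-D3(BJ)/def2-SVP//B3LYP-D3(BJ)/def2-SVP in the gas phase that comes to -73.4 kcal/mol. With the next single point there is a reaction energy in electronic energy between the separate, relaxed molecules of the two sides at ωB97X-D/def2-SVP//B3LYP-D3(BJ)/def2-SVP in the gas phase that comes to -70.2 kcal/mol. The list closes on a reaction energy in electronic energy between the separate, relaxed molecules of the two sides at ωB97X-D/def2-TZVP//B3LYP-D3(BJ)/def2-SVP in the gas phase that comes to -50.6 kcal/mol.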